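`C[Se@@:6](=[O:8])[CH2:1]/[CH:2]=[CH:3]/C1CCC1`

On the selenium atom Se6 of the reactant sit a methyl group, the doubly bonded oxygen O8 and the methylene carbon C1 of an allylic chain, and the alkene carbon C3 at the far end of that chain bears a hydrogen and a cyclobutyl group: `C[Se@@:6](=[O:8])[CH2:1]/[CH:2]=[CH:3]/C1CCC1>>C[Se:6][O:8][C@@H:3](C1CCC1)[CH:2]=[CH2:1]`. The step drawn here, read from left to right, is a [2,3]-sigmatropic rearrangement of an allylic sulfoxide or selenoxide (the Mislow-Evans type). In the reactant as drawn, Se6 is a stereocentre, and C2 and C3 share a trans double bond. The new bond C3-O8 forms at the alkene carbon that carries the cyclobutyl group, and C1-Se6 breaks. C2-C1 rises to a double bond, while C3-C2 and Se6-O8 each drop to a single bond. At the saddle point, C1, C2, C3, O8 and Se6 form a ring of five atoms. The product has a terminal vinyl group made up of C2 and C1, attached to C3. C3 is the stereocentre of the product as drawn, and it bears a hydrogen, the cyclobutyl group, the vinyl group and O8. O8 links C3 by a single bond to Se6, the selenium atom that bears the methyl group.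

The geometries are those optimised in the gas phase, and a solvent model enters by single-point energies on them; every barrier is taken from the reactant at its lowest located minimum; every barrier here is an electronic energy at B3LYP-D3(BJ)/def2-SVP. From the gas phase to a conductor-like polarizable continuum model of toluene this step's barrier goes from 7.7 kcal/mol to 9.3 kcal/mol, and the shift is +1.6 kcal/mol. In the class as counted, 157 steps, the barrier shifts by a median of +1.5 kcal/mol, in eight of ten steps by +1.0 kcal/mol to +1.8 kcal/mol; this step, itself counted, lies within that span. With a further step of the class in view, the barrier in the conductor-like model of toluene is estimated as the one in the gas phase plus 1.5 kcal/mol; the margin on that is 0.5 kcal/mol, the span's greatest distance from the median; the margin is as wide as the shift scatters in the class and says nothing of a model's accuracy. This step's barrier by the rule is 7.7 kcal/mol plus 1.5 kcal/mol, which is 9.2 kcal/mol; the barrier computed in the conductor-like model of toluene is 9.3 kcal/mol, so that 0.1 kcal/mol lies between the two, inside the margin; with nothing added the gap would be 1.6 kcal/mol.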